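Read `C#[C:4][CH:2](N)[C:9]1(C)C[C:8]1=O` off the drawing. C2 carries an amino group, a hydrogen and the ethynyl group, whose inner carbon is C4. C2 is also bonded to C9, a ring carbon of a cyclopropanone that bears a methyl group. C8 is the carbonyl carbon of that three-membered ring, and a methylene carbon is the third ring member, bonded to both C8 and C9.

Now set the product `C#[C:4][C:8](=O)C/[C:9](C)=[CH:2]/N` beside it. The ring is gone: C8-C9 breaks. The ethynyl group has left the carbon bearing nitrogen: C2-C4 breaks. It sits on the carbonyl carbon in the product: C8-C4 forms. C9-C2 rises to a double bond, with the amino group on one end and the methyl group on the other. The methylene group stays bonded to C8 and C9, and in the product it is the link between the ketone and the alkene. The four reacting atoms, C4, C2, C9 and C8, make a ring of four atoms at the transition state.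

That leaves plain questions. How far apart are the ethynyl carbon and its two partners at the saddle point? Has the ring bond opened to the same degree as the new bond to the carbonyl carbon has closed? Which atoms hold charge while C4 sits between C2 and C8?

For the distances, the calculation gives lengths of 1.58 Å for C8-C9 and 1.87 Å for C2-C4 and 1.76 Å for C8-C4 at the transition state. On the two contacts of the ethynyl carbon, C8-C4 at the transition state, 1.76 Å, is shorter than C2-C4, 1.87 Å.

A word on the yardstick for what comes next: the charges are IAO charges and the bond orders are of Wiberg's kind, in the IAO basis, at B3LYP-D3(BJ)/def2-SVP on the data set's geometries. On that scale the calculation finds a C2-C4 bond order of 0.52 at the transition state and a C8-C4 bond order of 0.56. The ring bond keeps a C8-C9 bond order of 0.75. Measured as a share of the whole change, C8-C4 has made 54% of its change in bond order, and C8-C9 has made 23% of its change in bond order. For the ring bond and the new bond at the carbonyl carbon, at the transition state, C8-C9 is less advanced than C8-C4. The future double bond shows a C9-C2 bond order of 1.03 at the transition state.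

On the question of charge, the calculation puts C8 with a charge of 0.35 e and C4 with a charge of -0.14 e. The other two ring atoms of the transition state are C2 with a charge of 0.09 e and C9 with a charge of -0.07 e.

Where does the saddle point stand between the two sides? By the bond orders, on average the three forming and breaking bonds stand at 42% of their change in bond order, and the saddle point is central.

Only now the energies, and a convention is needed for them: unless something else is named, an energy here is an electronic energy at B3LYP-D3/TZVP in the gas phase, and a barrier is counted from the reactant as the data set optimised it on its own. The saddle point and the energies, at B3LYP-D3/TZVP, come from the RGD1 data set, which assigned the saddle point to this reaction with a trained classifier and reports no path followed from it at a DFT level; ours, on the data set's geometries, are the bond orders and charges, at B3LYP-D3(BJ)/def2-SVP. The data set lists this step in the opposite direction: the side told here as the reactant is the one that it lists as the product, and the barrier told here is counted from the data set's own energies of the saddle point and of that side.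

How high is the climb for moving an ethynyl group between two carbons while a small ring opens? The calculation gives a barrier of 47.4 kcal/mol in electronic energy at B3LYP-D3/TZVP in the gas phase (above the reactant as the data set optimised it on its own). How do the cyclopropanone and the open-chain ketone compare? The calculation gives a -28.5 kcal/mol reaction energy in electronic energy at B3LYP-D3/TZVP in the gas phase (between the molecules of the two sides, each as the data set optimised it on its own). For the way back, the calculation gives a reverse barrier of 75.9 kcal/mol in electronic energy at B3LYP-D3/TZVP in the gas phase (above the product as the data set optimised it on its own).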